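I start with what is drawn. The reactant is `N[c:3]1[n:1][nH][c:2](N)[c:7]1N`, a five-membered ring holding two adjacent nitrogens and three carbons. Every ring carbon bears an amino group: one on C3, one on C2, one on C7. N1 is the ring nitrogen that carries no hydrogen. Its neighbour in the ring is the nitrogen with the hydrogen, and that one is bonded to C2.

Now the product, `N[C:3]1=[C:7](N)[C@:2]2(N)N[N:1]12`. N1 is here bonded to C2 as well. C2-N1 forms. That new bond spans the nitrogen in between, so the product holds a small ring fused onto the remaining ring. C2 becomes a carbon with four single bonds, still carrying its amino group. In the drawing, the double bond sits between C3 and C7. I note that both of these carbons keep their amino groups. At the saddle point the forming bond closes a ring of three atoms, made of N1, C2 and the spectator NH between them, while the reacting atoms N1, C3, C7 and C2 form the larger ring beside it.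

The whole step is `N[c:3]1[n:1][nH][c:2](N)[c:7]1N>>N[C:3]1=[C:7](N)[C@:2]2(N)N[N:1]12`. One molecule, one new bond, no atom leaves.

What do I want to know? How high is the climb to this saddle point? How does the product end compare with the reactant end? And how does the number move when the level changes?

I need a convention before any energy: energies are given in electronic energy at B3LYP-D3(BJ)/def2-SVP in the gas phase, unless something else is named, and a barrier is counted from the minimum at the reactant end of the path. The saddle point and the minima on both sides were optimised at that level, and every other level is a single point on those geometries.

For the climb the calculation gives a barrier of 83.7 kcal/mol in electronic energy above the minimum at the reactant end of the path at B3LYP-D3(BJ)/def2-SVP in the gas phase. For the product end it gives a reaction energy of 76.2 kcal/mol in electronic energy between the minima at the two ends of the path at B3LYP-D3(BJ)/def2-SVP in the gas phase.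

Now the other levels, one functional after another. I begin with the same functional stripped of its dispersion term, where the calculation gives a barrier of 82.9 kcal/mol in electronic energy above the minimum at the reactant end of the path at B3LYP/def2-SVP//B3LYP-D3(BJ)/def2-SVP in the gas phase. As for the shift, going from B3LYP-D3(BJ)/def2-SVP to B3LYP/def2-SVP//B3LYP-D3(BJ)/def2-SVP, in electronic energy in the gas phase, moves the barrier, counted from the minimum at the reactant end of the path, by 0.7 kcal/mol, which counts as about the same. The product end comes out with a reaction energy of 75.3 kcal/mol in electronic energy between the minima at the two ends of the path at B3LYP/def2-SVP//B3LYP-D3(BJ)/def2-SVP in the gas phase.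

Next functional, next basis set. Here the calculation gives a barrier of 81.4 kcal/mol in electronic energy above the minimum at the reactant end of the path at M06-2X/def2-TZVP//B3LYP-D3(BJ)/def2-SVP in the gas phase. Against the geometry's own level, going from B3LYP-D3(BJ)/def2-SVP to M06-2X/def2-TZVP//B3LYP-D3(BJ)/def2-SVP, in electronic energy in the gas phase, lowers the barrier, counted from the minimum at the reactant end of the path, by 2.3 kcal/mol. The companion number is a reaction energy of 70.9 kcal/mol in electronic energy between the minima at the two ends of the path at M06-2X/def2-TZVP//B3LYP-D3(BJ)/def2-SVP in the gas phase.

One functional remains. The calculation gives a barrier of 79.7 kcal/mol in electronic energy above the minimum at the reactant end of the path at ωB97M-V/def2-TZVP//B3LYP-D3(BJ)/def2-SVP in the gas phase, along with a reaction energy of 70.1 kcal/mol in electronic energy between the minima at the two ends of the path at ωB97M-V/def2-TZVP//B3LYP-D3(BJ)/def2-SVP in the gas phase. As for the shift, going from B3LYP-D3(BJ)/def2-SVP to ωB97M-V/def2-TZVP//B3LYP-D3(BJ)/def2-SVP, in electronic energy in the gas phase, lowers the barrier, counted from the minimum at the reactant end of the path, by 4.0 kcal/mol.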